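On the left of `COC(OC)[C:3]1=[CH:5][CH:7]=[CH:6][C@@:2]1(C)[CH:1]=O>>COC(OC)[C:3]1=[C:2](C)[C@H:6]([CH:1]=O)[CH:7]=[CH:5]1`, C2 carries a methyl group and the formyl carbon C1. C3, one ring neighbour of C2, carries the dimethoxymethyl group. C6, the other ring neighbour of C2, carries one hydrogen. The drawing places double bonds at C5-C3 and C6-C7. On the right, C6 bears the formyl group and one hydrogen, C2 keeps its methyl group, and C3 keeps the dimethoxymethyl group.

C1-C6 forms and C1-C2 breaks. C2-C3 rises to a double bond and C7-C5 rises to a double bond. C6-C7 drops to a single bond and C5-C3 drops to a single bond. The step drawn here, read from left to right, is a [1,5]-sigmatropic shift of an acyl group around a cyclopentadiene ring.

What should such a shift look like from the structures alone? The forecaster reasoned that a formyl group should be a good migrator because its carbonyl pi system could interact with the diene at the transition state. It expected a barrier distinctly lower than for a migrating alkyl group. The forecaster expected that barrier to lie in the range of a facile thermal rearrangement of a substituted cyclopentadiene. The forecaster pictured the cyclic array of orbitals holding C1 on the ring face, so the breaking of C1-C2 and the forming of C1-C6 should run in concert. The forecaster judged that a product somewhat more stable than the reactant would put the transition state close to the middle of the path. It expected a single saddle with no intermediate, so the path should run in one stage.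

What follows is electronic energy at B3LYP-D3(BJ)/def2-SVP in the gas phase, with each barrier counted from the minimum at the reactant end of the path, wherever nothing else is named. By bond order is meant the Wiberg bond order in the IAO basis.

Where along the path does the transition state lie? The transition state lies at 42% of the stretch of the path in which the bonds change. The blind forecast that the transition state would be central holds: early or late is judged here by the bond orders: on average the two forming and breaking bonds have come 50% of their way at the transition state (early under 40%, late over 60%), which makes it central; the place on the way, in per cent of the stretch, is a second measure.

How high is the climb to that point? The calculation gives a barrier of 14.6 kcal/mol in electronic energy above the minimum at the reactant end of the path at ωB97M-V/def2-TZVP//B3LYP-D3(BJ)/def2-SVP in the gas phase. Beside it stands a barrier of 14.0 kcal/mol in electronic energy above the minimum at the reactant end of the path at B3LYP-D3(BJ)/def2-SVP in the gas phase. The blind forecast of 24.0 kcal/mol for the barrier in electronic energy above the minimum at the reactant end of the path at B3LYP-D3(BJ)/def2-SVP in the gas phase lies 10.0 kcal/mol over the calculated value.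

Do the two bonds at C1 change one after the other? The blind forecast that the two bonds would change together along the path holds: along the path C1-C2 and C1-C6 change together. C1-C6 reaches half of its change at 42% of the stretch of the path in which the bonds change. C1-C2 reaches half of its change at 41% of that stretch.

How many stages does the path have? The blind forecast that the path would run in one stage holds: the path runs in one stage.

What do the two bonds at C1 look like beyond the transition state? The point at 50% of the stretch of the path in which the bonds change has an electronic energy at B3LYP-D3(BJ)/def2-SVP in the gas phase of 11.4 kcal/mol above the minimum at the reactant end of the path, with 1.72 Å for C1-C6 (bond order 0.67), 1.98 Å for C1-C2 (0.26). Then, for C1-C6 and C1-C2 again, the point at 100% of that stretch has an energy of 1.8 kcal/mol, with 1.56 Å for C1-C6 (bond order 0.88), 2.27 Å for C1-C2 (0.08).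

The path goes on beyond the point at 100% of that stretch: the energy there is still 2.2 kcal/mol above the minimum at the product end of the path. Overall the step has a -0.4 kcal/mol reaction energy in electronic energy between the minima at the two ends of the path at B3LYP-D3(BJ)/def2-SVP in the gas phase.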